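`C=C/[CH:1]=[N+:8](\C)[CH2-:6].C[Se][CH:7]=[CH2:3]`

The question is what the group on C7 does to the barrier and the transition state of this ring closure when methylseleno stands in place of cyanomethyl.

The ring of atoms in which the bonds change has five members: C1, N8 and C6 of `C=C/[CH:1]=[N+:8](/[CH2-:6])C`, joined by C7 and C3 of the second molecule. C1-C7 and C6-C3 are the two new bonds, while C1-N8 and C7-C3 each drop to a single bond. The transition state is exo in both members. The methylseleno member takes `[CH2:3]=[CH:7][Se]C` as the second molecule, and the cyanomethyl member takes `[CH2:3]=[CH:7]CC#N`. In the first, a selenium atom is bonded to C7; in the second, a methylene carbon that carries the cyano group is bonded to C7. The change therefore sits directly on an atom that gains a bond, and C3, at the other end of the double bond, bears two hydrogens in both members.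

This leaves four things to settle. How high is each barrier? Where on the path does each transition state stand? Which reacting atoms and bonds differ between the members? Where does each step end?

For the energies, the level is ωB97M-V/def2-TZVP//B3LYP-D3(BJ)/def2-SVP in the gas phase and the energies are given in electronic energy, unless something else is named; a barrier is counted from the separated molecules. On the barrier, the calculation finds that going from the cyanomethyl member to the methylseleno member raises the barrier in electronic energy above the separated molecules at ωB97M-V/def2-TZVP//B3LYP-D3(BJ)/def2-SVP in the gas phase by 4.2 kcal/mol, from -4.1 kcal/mol to 0.1 kcal/mol.

Now the transition states, for which the charges are IAO charges and the bond orders are of Wiberg's kind, in the IAO basis, at B3LYP-D3(BJ)/def2-SVP. As for their place on the path, the transition state is early in both members.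

The bond to ask about next is C1-C7, which ends on the carbon that carries the varied group. C6-C3 is the other new bond, at the opposite side of the ring. How much of its change in bond order has each of these made, and what charge sits on C1, C6 and C3? Across these bonds and atoms, the two members are about the same in the share of its change in bond order that C1-C7 has made, the share of its change in bond order that C6-C3 has made, the charge on C1, the charge on C6 and the charge on C3, all at the transition state.

That leaves C7 itself, the atom that bears the group. In the computed structures, the charge on C7 at the transition state of the methylseleno member, -0.31 e, is more negative than that at the transition state of the cyanomethyl member, -0.17 e.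

Where does the step end? The products are the five-membered rings `C=C[C@H:1]1[C@H:7]([Se]C)[CH2:3][CH2:6][N:8]1C` and `C=C[C@H:1]1[C@H:7](CC#N)[CH2:3][CH2:6][N:8]1C`, each with N8 in the ring and a vinyl group on C1. Between these and their starting molecules, the reaction energy in electronic energy between the separate, relaxed molecules of the two sides at ωB97M-V/def2-TZVP//B3LYP-D3(BJ)/def2-SVP in the gas phase for the cyanomethyl member, -72.2 kcal/mol, is lower than that for the methylseleno member, -69.6 kcal/mol.

The same two transition states also come with a second pair of barriers: the barrier in electronic energy above the separated molecules at B3LYP-D3(BJ)/def2-SVP in the gas phase for the cyanomethyl member, -6.9 kcal/mol, is lower than that for the methylseleno member, -2.8 kcal/mol.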